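For the reaction `C/[N:1]=[CH:4]/[CH:7]=[C:6](/C(F)(F)F)[O:9][SiH:2](C)C>>C[N:1](/[CH:4]=[CH:7]\[C:6](C(F)(F)F)=[O:9])[SiH:2](C)C` and its ethyl counterpart `CC/[C:6](=[CH:7]/[CH:4]=[N:1]/C)[O:9][SiH:2](C)C>>CC[C:6](/[CH:7]=[CH:4]\[N:1](C)[SiH:2](C)C)=[O:9]`, what does the group on C6 do to the barrier and to the transition state?

The drawn structures show the following. N1 carries a methyl group, Si2 carries a hydrogen and two methyl groups, and C4 and C7 carry hydrogen alone. C6 carries O9 and the group that varies, trifluoromethyl in one member and ethyl in the other. In both members N1-Si2 forms and O9-Si2 breaks. Along the chain, N1-C4 drops to a single bond, C4-C7 rises to a double bond, C7-C6 drops to a single bond and C6-O9 rises to a double bond. The varied group therefore sits on neither atom that exchanges Si2. It stands on the carbon next to O9, the atom that parts from Si2, and three bonds along the chain from N1, through C4 and C7.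

From the structures one would expect the trifluoromethyl group to pull electron density away from C6 and hence from O9. The forecaster reasoned that O9 would then be a better leaving group for silicon and that the group would stabilise the partial negative charge gathering on O9 in the transition state. The ethyl group should do the opposite and keep O9 tied more tightly to silicon. The forecaster concluded that the trifluoromethyl member would have the lower barrier by a definite gap.

Barriers are counted from the reactant at its lowest located minimum; unless something else is named they are given in electronic energy, in the gas phase, at ωB97M-V/def2-TZVP//B3LYP-D3(BJ)/def2-SVP. On the order of the two members, the blind forecast that the trifluoromethyl member would have the lower barrier does not hold: the barrier in electronic energy above the reactant at its lowest located minimum at ωB97M-V/def2-TZVP//B3LYP-D3(BJ)/def2-SVP in the gas phase for the trifluoromethyl member, 5.3 kcal/mol, is higher than that for the ethyl member, 3.0 kcal/mol. The blind forecast of 2.0 kcal/mol for the gap by which the trifluoromethyl member would lie below the other, both barriers taken in electronic energy above the reactant at its lowest located minimum at ωB97M-V/def2-TZVP//B3LYP-D3(BJ)/def2-SVP in the gas phase, came out 4.3 kcal/mol too large. In the calculation, the barrier in electronic energy above the reactant at its lowest located minimum at ωB97M-V/def2-TZVP//B3LYP-D3(BJ)/def2-SVP in the gas phase of the trifluoromethyl member lies 2.3 kcal/mol above that of the ethyl member.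

Now the two transition states, where bond orders are Wiberg bond orders in the IAO basis and charges are IAO charges, at B3LYP-D3(BJ)/def2-SVP. The bonds to look at are O9-Si2, beside the changed group, and then N1-Si2. The two members are about the same in the share of its change in bond order that N1-Si2 has made, the share of its change in bond order that O9-Si2 has made, the charge on O9 and the charge on Si2, all at the transition state. N1-Si2 is further along than O9-Si2 at the transition state of the trifluoromethyl member. Along the path, the transition state is central in both members.

On the nitrogen that receives Si2, the calculation finds -0.28 e on N1 at the transition state of the ethyl member, beside -0.26 e on N1 at the transition state of the trifluoromethyl member.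

At the end of the step, the reaction energy in electronic energy between the separate, relaxed molecules of the two sides at ωB97M-V/def2-TZVP//B3LYP-D3(BJ)/def2-SVP in the gas phase for the ethyl member, -0.5 kcal/mol, is lower than that for the trifluoromethyl member, 1.4 kcal/mol. At the level of the geometries, the barrier in electronic energy above the reactant at its lowest located minimum at B3LYP-D3(BJ)/def2-SVP in the gas phase for the ethyl member, 2.8 kcal/mol, is lower than that for the trifluoromethyl member, 4.6 kcal/mol.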